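I look at the drawing first: `C[C:1](c1ccc(Cl)cc1)=[CH2:7].C[C:10](=[O:2])[O:9][OH:4]>>C[C@:1]1(c2ccc(Cl)cc2)[CH2:7][O:4]1.C[C:10]([OH:2])=[O:9]`. C1 carries a methyl group and a para-chlorophenyl ring. C7 is a bare methylene end, joined to C1 by the double bond. In the other molecule, O4 stands at the end of the peroxy group and holds H4. O9 links O4 to the carbonyl carbon C10, and C10 carries O2 and a methyl group.

I commit to the bond changes now. C7-O4 and C1-O4 form. O4-O9 breaks and O4-H4 breaks, while H4-O2 forms. C7-C1 drops to a single bond. O9-C10 rises to a double bond, and C10-O2 drops to a single bond. The drawn product has a three-membered ring.

As drawn, from left to right, this step is an epoxidation of an alkene by a peracid (the Prilezhaev reaction).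

What would a forecaster make of these structures? The forecaster reasoned that the methyl group and the aryl ring would push electron density toward the double bond. It expected the para chlorine to blunt this slightly. The forecaster judged the alkene a reasonably good nucleophile toward the electrophilic oxygen. The barrier should sit a bit below that of an unactivated terminal alkene. The forecaster reasoned that a weak oxygen-oxygen single bond would be traded for two strong carbon-oxygen bonds. That exchange should make the step run downhill.

Now I need an energy, so I fix the convention: barriers are counted from the separated molecules; unless something else is named they are given in electronic energy, in the gas phase, at ωB97M-V/def2-TZVP//B3LYP-D3(BJ)/def2-SVP. The calculation finds a barrier in electronic energy above the separated molecules at ωB97M-V/def2-TZVP//B3LYP-D3(BJ)/def2-SVP in the gas phase that comes to 22.8 kcal/mol. The blind forecast of 15.0 kcal/mol for the barrier in electronic energy above the separated molecules at ωB97M-V/def2-TZVP//B3LYP-D3(BJ)/def2-SVP in the gas phase came out 7.8 kcal/mol too low.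

I take the kinds of energy one at a time. Zero-point energy is the vibrational energy that a molecule keeps even in its lowest state. With that term included, I have a barrier in electronic energy with zero-point energy above the separated molecules at ωB97M-V/def2-TZVP//B3LYP-D3(BJ)/def2-SVP in the gas phase that comes to 22.6 kcal/mol. Enthalpy is my next stop, and there I find a barrier in enthalpy above the separated molecules at ωB97M-V/def2-TZVP//B3LYP-D3(BJ)/def2-SVP in the gas phase that comes to 22.7 kcal/mol. Free energy comes next, with a barrier in free energy (harmonic, 1 atm) above the separated molecules at ωB97M-V/def2-TZVP//B3LYP-D3(BJ)/def2-SVP in the gas phase that comes to 33.5 kcal/mol. The low modes get their own treatment, and I note a barrier in free energy (low modes after Grimme, 1 atm) above the separated molecules at ωB97M-V/def2-TZVP//B3LYP-D3(BJ)/def2-SVP in the gas phase that comes to 35.1 kcal/mol. Then I switch the standard state and read a barrier in free energy (harmonic, 1 M) above the separated molecules at ωB97M-V/def2-TZVP//B3LYP-D3(BJ)/def2-SVP in the gas phase that comes to 31.6 kcal/mol. One kind remains, and for it I write down a barrier in free energy (low modes after Grimme, 1 M) above the separated molecules at ωB97M-V/def2-TZVP//B3LYP-D3(BJ)/def2-SVP in the gas phase that comes to 33.2 kcal/mol.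

I move the zero now. The two partners also form a complex, and that gives me a second starting point. From there the climb is a barrier in electronic energy above the complex of the two partners at ωB97M-V/def2-TZVP//B3LYP-D3(BJ)/def2-SVP in the gas phase that comes to 30.3 kcal/mol. On that same zero, the free energy entry I want is a barrier in free energy (low modes after Grimme, 1 M) above the complex of the two partners at ωB97M-V/def2-TZVP//B3LYP-D3(BJ)/def2-SVP in the gas phase that comes to 29.3 kcal/mol.

I also want the distance between the two zeros as a number of its own. Counted from the complex of the two partners the barrier in electronic energy at B3LYP-D3(BJ)/def2-SVP in the gas phase is 10.7 kcal/mol higher than counted from the separated molecules. The depth of the complex is no sharp number here: in a double-zeta basis close partners borrow each other's basis functions, and that lowers both the complex and the transition state by a few kcal/mol against the separated molecules.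

I turn to where the step leads. The separated sides differ by a reaction energy of -50.6 kcal/mol in electronic energy between the separate, relaxed molecules of the two sides at ωB97M-V/def2-TZVP//B3LYP-D3(BJ)/def2-SVP in the gas phase. The blind forecast of -50.0 kcal/mol for the reaction energy in electronic energy between the separate, relaxed molecules of the two sides at ωB97M-V/def2-TZVP//B3LYP-D3(BJ)/def2-SVP in the gas phase came out 0.6 kcal/mol too high, which counts as a hit. The path itself shows a reaction energy of -53.3 kcal/mol in electronic energy between the minima at the two ends of the path at ωB97M-V/def2-TZVP//B3LYP-D3(BJ)/def2-SVP in the gas phase. Its geometry level shows a reaction energy of -52.8 kcal/mol in electronic energy between the minima at the two ends of the path at B3LYP-D3(BJ)/def2-SVP in the gas phase.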